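Student: If a paper quotes one barrier for this cycloaddition, how far does that number differ from one level of theory to another?

Tutor: Let us begin with what the drawings show. One reactant is `[CH:4]#[N+:9][O-:1]`. Its carbon C4 bears a single hydrogen and is triply bonded to N9, which carries the formal positive charge. O1, at the other end, carries the negative one. The other reactant is `CC(=O)OC[CH:5]=[C:2](C)C`. Here C2 holds two methyl groups, while C5 holds one hydrogen and the methylene group that leads on to the acetate ester. In the product `CC(=O)OC[C@H:5]1[O:1][N:9]=[CH:4][C:2]1(C)C` two bonds are new: C4-C2 forms and O1-C5 forms. C2-C5 drops to a single bond, and C4-N9 drops to a double bond. The molecule as drawn then contains a ring of five atoms, with the two methyl groups on the carbon next to C4 and the acetoxymethyl arm on the carbon next to O1.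

At the saddle point the reacting atoms form a ring of five atoms. That saddle point and the minima on both sides were optimised at B3LYP-D3(BJ)/def2-SVP, and every other level is a single point on those structures. Before any energy, the convention: what follows is electronic energy at B3LYP-D3(BJ)/def2-SVP in the gas phase wherever nothing else is named, with each barrier counted from the separated molecules.

How high is the barrier at the geometry's own level, and what does each of the other levels give? For this step, with the saddle point and the minima on both sides kept as optimised at B3LYP-D3(BJ)/def2-SVP, the barrier in electronic energy above the separated molecules in the gas phase comes to 11.8 kcal/mol at B3LYP-D3(BJ)/def2-SVP, 20.1 kcal/mol at B3LYP/def2-SVP, 15.6 kcal/mol at B3LYP-D3(BJ)/def2-TZVP, 14.3 kcal/mol at M06-2X/6-31G(d), 12.2 kcal/mol at PBE0-D3(BJ)/def2-SVP and 16.0 kcal/mol at ωB97X-D/def2-SVP.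

What belongs to the dispersion term alone? As computed, at B3LYP-D3(BJ)/def2-SVP, in electronic energy, the D3(BJ) dispersion term lowers the barrier, counted from the separated molecules, by 8.3 kcal/mol.

Now the shifts against the geometry's own level, one level after another. For the other basis set, in electronic energy in the gas phase, the change from B3LYP-D3(BJ)/def2-SVP to B3LYP-D3(BJ)/def2-TZVP//B3LYP-D3(BJ)/def2-SVP raises the barrier, counted from the separated molecules, by 3.8 kcal/mol. Next, in electronic energy in the gas phase, the change from B3LYP-D3(BJ)/def2-SVP to M06-2X/6-31G(d)//B3LYP-D3(BJ)/def2-SVP raises the barrier, counted from the separated molecules, by 2.5 kcal/mol. Then, in electronic energy in the gas phase, the change from B3LYP-D3(BJ)/def2-SVP to PBE0-D3(BJ)/def2-SVP//B3LYP-D3(BJ)/def2-SVP moves the barrier, counted from the separated molecules, by 0.4 kcal/mol, which counts as about the same. Finally, in electronic energy in the gas phase, the change from B3LYP-D3(BJ)/def2-SVP to ωB97X-D/def2-SVP//B3LYP-D3(BJ)/def2-SVP raises the barrier, counted from the separated molecules, by 4.2 kcal/mol.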